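`[BH3-:6][NH3+:8].C[C:9](C)=[N:5]c1ccncc1`

H8-N5 and H6-C9 have to be made, and H8-N8 and B6-H6 have to be broken, in `[BH3-:6][NH3+:8].C[C:9](C)=[N:5]c1ccncc1>>[BH2:6][NH2:8].C[CH:9](C)[NH:5]c1ccncc1`. As drawn, from left to right, this step is a transfer of two hydrogens from an amine borane to an imine.

In the amine borane `[BH3-:6][NH3+:8]`, B6 and N8 are joined by a single bond, with a formal negative charge on B6 and a formal positive charge on N8. B6 carries three hydrogens, H6 among them, and N8 carries three hydrogens, H8 among them. In the imine `C[C:9](C)=[N:5]c1ccncc1`, C9 is double-bonded to N5. C9 also carries two methyl groups, and N5 is attached to a six-membered ring, at the ring carbon opposite the one ring nitrogen.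

In the product `C[CH:9](C)[NH:5]c1ccncc1`, C9-N5 drops to a single bond, C9 bears the new hydrogen (the former H6), and N5 bears the new hydrogen (the former H8). In the product `[BH2:6][NH2:8]`, B6 and N8 each bear two hydrogens, and neither atom has a formal charge.

Barriers from the separated molecules, in electronic energy, in the gas phase, on geometries optimised at B3LYP-D3(BJ)/def2-SVP. This step's barrier is 6.1 kcal/mol at B3LYP-D3(BJ)/def2-SVP and 14.5 kcal/mol at ωB97M-V/def2-TZVP: it moves by +8.4 kcal/mol. Computed alike, 122 steps of its class show a median move of +7.8 kcal/mol; eight of ten moves range from +6.9 kcal/mol to +8.8 kcal/mol: this step lies inside that span. The class's median added to the barrier at B3LYP-D3(BJ)/def2-SVP estimates the barrier at ωB97M-V/def2-TZVP for a next step computed alike, 1.0 kcal/mol being the allowance: eight of ten or more of the counted steps lay inside. This step's own barriers, 6.1 kcal/mol at B3LYP-D3(BJ)/def2-SVP and 14.5 kcal/mol at ωB97M-V/def2-TZVP, differ by 8.4 kcal/mol; after the median is added the sum, 13.9 kcal/mol, stands 0.6 kcal/mol away, within the allowance. This step is itself among the 122 steps counted.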